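A: The bonds to make and break stand in `Brc1ccc([C:9]([S:6][CH2:3][CH:8]=[CH2:7])=[CH2:4])cc1>>Brc1ccc([C:9](=[S:6])[CH2:4][CH2:7][CH:8]=[CH2:3])cc1`. C4-C7 forms and S6-C3 breaks.

B: Where do those atoms sit in the reactant `C=CCSC(=C)c1ccc(Br)cc1`?

A: C9 carries the bromophenyl ring, the sulfur S6 and a double bond to the methylene carbon C4. S6 also holds the allyl chain: C3 is its methylene carbon next to sulfur, C8 its middle carbon and C7 its terminal carbon, with a double bond between C8 and C7.

B: So the two carbons that must join are the outer ends of two different double bonds?

A: Yes. Walk along the chain and you meet C4, C9, S6, C3, C8 and C7 in that order, with C4 and C7 at its two ends.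

B: What becomes of the double bonds when C4-C7 forms and S6-C3 breaks?

A: They shift along the chain. C4-C9 drops to a single bond and C9-S6 rises to a double bond. On the allyl side, C8-C7 drops to a single bond and C3-C8 rises to a double bond.

B: What does that leave in the product `C=CCCC(=S)c1ccc(Br)cc1`?

A: A thiocarbonyl group: S6 is bonded to C9 alone, and C9 holds the bromophenyl ring and C4. C4 is bonded to C7, C7 is bonded to C8, and C8 carries a double bond to the terminal methylene carbon C3. The allyl unit has been turned end for end: the carbon that held sulfur is free, and the carbon that was free holds the new bond.

B: And the bromine and the aromatic ring?

A: They are drawn alike on both sides, and none of their bonds changes.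

B: What shape do the reacting atoms take at the saddle point?

A: At the saddle point, S6, C3, C8, C7, C4 and C9 form a ring of six atoms, in a chair.

B: How high does that saddle point stand?

A: Each number in a solvent rests on single points at the gas-phase geometries, in electronic energy at B3LYP-D3(BJ)/def2-SVP, and is set against the gas phase; the barrier is counted from the minimum at the reactant end of the path; up to 0.5 kcal/mol counts as about the same. The calculation finds a barrier of 19.0 kcal/mol in the gas phase.

B: In acetonitrile the conductor-like model lowers the barrier by 0.9 kcal/mol and SMD lowers it by 1.5 kcal/mol.

A: In toluene the conductor-like model lowers the barrier by 0.4 kcal/mol and SMD lowers it by 1.0 kcal/mol: the first counts as about the same as in the gas phase.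

B: Acetonitrile and toluene leave the barrier 0.5 kcal/mol apart, which counts as about the same, both in the conductor-like model.

A: The charges are IAO charges. The labelled atoms are the carbons C3, C4, C7, C8 and C9 and the sulfur S6 as drawn; at them C4-C7 forms, S6-C3 breaks, C9-S6 and C3-C8 rise to double bonds, and C4-C9 and C8-C7 drop to single bonds. At the transition state the labelled atoms bear 0.22 e less charge, signs aside, than at the reactant end of the path. Take the 7,221 steps computed alike whose labelled atoms bear over 0.10 e less charge, signs aside, at the transition state: in every 100 of them acetonitrile in the conductor-like model lowers the barrier in 31, leaves it about the same in 37 and raises it in 32; this step is among the 31 with the lower barrier; in SMD acetonitrile lowers this step's barrier.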